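`C[B:6](C)[C@H:9]1[CH:5]=[CH:1][CH:3]=[C:2]1c1c(F)c(F)c(F)c(F)c1F>>C[B:6](C)[C@@H:5]1[CH:9]=[C:2](c2c(F)c(F)c(F)c(F)c2F)[CH:3]=[CH:1]1`

`C[B:6](C)[C@H:9]1[CH:5]=[CH:1][CH:3]=[C:2]1C1CC1>>C[B:6](C)[C@@H:5]1[CH:9]=[C:2](C2CC2)[CH:3]=[CH:1]1`

Each of the two reactions drawn here, read from left to right, is a [1,5]-sigmatropic shift of a boryl group around a cyclopentadiene ring.

Both reactions share one skeleton and one set of bond changes. Each reactant is a ring of five carbon atoms with two carbon-carbon double bonds and one saturated ring carbon, which carries a hydrogen atom and a dimethylboryl group. In both the pentafluorophenyl member and the cyclopropyl member, that saturated carbon is C9, the boron atom is B6, and the ring runs C9, C5, C1, C3, C2 and back to C9. B6-C5 forms and B6-C9 breaks in the same step. C9-C2 rises to a double bond and C1-C3 rises to a double bond. C5-C1 drops to a single bond and C3-C2 drops to a single bond. The two methyl groups stay on boron, and C5 and C9 each keep their hydrogen atom.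

The one group that is changed stands on C2: a pentafluorophenyl group in the pentafluorophenyl member, a cyclopropyl group in the cyclopropyl member. The pentafluorophenyl group is a ring of six carbon atoms with five fluorine atoms on it. The cyclopropyl group is a ring of three carbon atoms. Each is joined to the cyclopentadiene ring through one of its carbon atoms. C2 forms and breaks no bond to boron; it is bonded directly to C9, and C9 lies between C2 and C5. Each product is again a cyclopentadiene with the dimethylboryl group on a saturated ring carbon, now C5, and the changed group on C2.

Every barrier below is computed at B3LYP-D3(BJ)/def2-SVP in the gas phase; which barrier is the lower is said only for gaps over 1.0 kcal/mol; either member's barrier starts from the reactant at its lowest located minimum; each structure is optimised at B3LYP-D3(BJ)/def2-SVP, and the harmonic frequencies are computed on it at the same level; a free energy here means 298.15 K and an ideal gas at 1 atm for every molecule.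

For the pentafluorophenyl member the barrier in electronic energy is 6.4 kcal/mol, for the cyclopropyl member it is 3.6 kcal/mol; the gap is 2.8 kcal/mol, and the lower barrier is the cyclopropyl member's.

The pentafluorophenyl member's barrier stands at 7.0 kcal/mol and the cyclopropyl member's at 4.2 kcal/mol in free energy: the cyclopropyl member has the lower barrier, by 2.8 kcal/mol.

Going from electronic energy to free energy, the barrier of the pentafluorophenyl member moves by +0.6 kcal/mol, that of the cyclopropyl member by +0.6 kcal/mol: taken as the cyclopropyl member's barrier less the pentafluorophenyl member's, the gap is -2.8 kcal/mol before the change and after, the same to the tenth.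

Among 71 counted pairs that 53 reactions of the class form, by size, the median move is 0.6 kcal/mol for a barrier and 0.3 kcal/mol for a gap, and eight gaps of ten move by 0.7 kcal/mol or less; among the 45 pairs with a called gap in electronic energy the order is the same in free energy for 36, the other way round for none and too close to call for 9; this pair is among those counted.

For a further pair of this class, the estimate of the gap in free energy is the gap in electronic energy, to within 0.7 kcal/mol in eight cases of ten; a barrier by itself moves by 0.6 kcal/mol in the median, at least twice as far as a gap (0.3 kcal/mol); what is counted is what the change of the kind of energy does to a pair's gap, not the error of the harmonic treatment.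

For this pair the gap's move is 0.0 kcal/mol: within the 0.7 kcal/mol that covers eight cases of ten; the pair's order holds: the cyclopropyl member has the lower barrier in electronic energy and in free energy.

How often such an estimate holds was counted on some computed cases of the class; for further cases it may hold less often.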